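The groups at the reacting atoms can be read straight off the scheme: `C[CH2:1][OH:8].COC[N:9]=[C:3](C)C>>C[CH:1]=[O:8].COC[NH:9][CH:3](C)C`. As drawn, from left to right, this step is an uncatalysed transfer of two hydrogens from an alcohol to an imine. On the left, the alcohol is ethanol: C1 carries a methyl group, H1, one unnamed hydrogen and the oxygen O8, and O8 carries H8. The imine has two methyl groups on C3, which is double-bonded to N9. N9 carries a methoxymethyl group, whose methylene stands between N9 and an ether oxygen. Neither C3 nor N9 bears a hydrogen in this imine. On the right stand acetaldehyde, with C1 as its carbonyl carbon and O8 as its carbonyl oxygen, and an amine in which N9 bears the former H8 and C3 bears the former H1. In that amine, C3 with its two methyl groups is an isopropyl group on N9. Two bonds form: H1-C3 forms and H8-N9 forms. Two bonds break: H1-C1 breaks and O8-H8 breaks. C1-O8 rises to a double bond, and C3-N9 drops to a single bond. Reaction energies are differences between the separate, relaxed molecules of the two sides; the energies are electronic, in the gas phase; the two levels differ in how the energy is computed, not in the structures: the geometries are those of B3LYP-D3(BJ)/def2-SVP. This step's reaction energy reads -8.0 kcal/mol at B3LYP-D3(BJ)/def2-SVP and -5.5 kcal/mol at B3LYP-D3(BJ)/def2-TZVP; the shift is +2.5 kcal/mol. For this class (168 counted steps), the median shift is +2.1 kcal/mol, with eight of ten between +1.2 kcal/mol and +3.2 kcal/mol; among those counted, this step lies inside that span. On a further step of the class, the estimate of the reaction energy at B3LYP-D3(BJ)/def2-TZVP is the value at B3LYP-D3(BJ)/def2-SVP plus 2.1 kcal/mol, usually to within 1.1 kcal/mol, that span's farthest reach from its median; such a margin covers the move from one level to the other and says nothing of the error left at the second. This step by the rule: -8.0 kcal/mol plus 2.1 kcal/mol comes to -5.9 kcal/mol; the value computed at B3LYP-D3(BJ)/def2-TZVP is -5.5 kcal/mol; the difference, 0.4 kcal/mol, is inside the margin.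

How often such an estimate holds was counted on some computed cases of the class; for further cases it may hold less often.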